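`CC[N:4]=[N+:2]=[N-:6].C[C:3]#[C:7]c1ncco1`

The question is what the group on C7 does to the barrier when the azide adds to the alkyne, with oxazol-2-yl in one member and 3-pyridyl in the other. The oxazol-2-yl reaction as drawn is `CC[N:4]=[N+:2]=[N-:6].C[C:3]#[C:7]c1ncco1>>CC[n:4]1[n:2][n:6][c:7](-c2ncco2)[c:3]1C`. An ethyl group sits on N4 of the azide, N2 stands in the middle, and N6 is the terminal nitrogen. In the alkyne, a methyl group sits on C3 and the ring sits on C7. The 3-pyridyl member has the same azide and the alkyne `C[C:3]#[C:7]c1cccnc1`. Two new bonds form, N4-C3 and N6-C7, and they close a triazole ring. The group that varies therefore stands directly on an atom that gains a bond. In the oxazol-2-yl group, the ring carbon bound to C7 lies between the ring nitrogen and the ring oxygen. In the 3-pyridyl group, the ring carbon bound to C7 has no bond to the ring nitrogen.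

The forecaster reasoned that the main interaction would run from the filled azide orbital on N6 to the empty orbital of the alkyne, though it probably mistook the main donor end, which in an azide is the substituted nitrogen, here N4. It expected a group on C7 pulling electron density out of the triple bond to ease the addition. It thought the pull of the 3-pyridyl ring would be mainly inductive and modest. It reasoned that the oxazol-2-yl ring would pull harder through both induction and direct conjugation with its ring nitrogen. The forecaster concluded that the oxazol-2-yl member would have the lower barrier, and it guessed a figure for the gap.

What follows is electronic energy at ωB97M-V/def2-TZVP on geometries from B3LYP-D3(BJ)/def2-SVP in the gas phase wherever nothing else is named, with each barrier counted from the complex of the two partners. The blind forecast that the oxazol-2-yl member would have the lower barrier holds: the barrier in electronic energy above the complex of the two partners at ωB97M-V/def2-TZVP//B3LYP-D3(BJ)/def2-SVP in the gas phase for the oxazol-2-yl member, 24.2 kcal/mol, is lower than that for the 3-pyridyl member, 25.9 kcal/mol. Going from one member to the other, the barrier in electronic energy above the complex of the two partners at ωB97M-V/def2-TZVP//B3LYP-D3(BJ)/def2-SVP in the gas phase of the 3-pyridyl member lies 1.7 kcal/mol above that of the oxazol-2-yl member. On the margin, the blind forecast of 1.5 kcal/mol for the gap by which the oxazol-2-yl member would lie below the other, both barriers taken in electronic energy above the complex of the two partners at ωB97M-V/def2-TZVP//B3LYP-D3(BJ)/def2-SVP in the gas phase, came out 0.2 kcal/mol too small, which counts as a hit.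

Next come the transition states, one member at a time. The varied group stands on C7, and the bond to ask about is N6-C7, then N4-C3. N6-C7 at the transition state of the oxazol-2-yl member, 2.24 Å, is longer than N4-C3, 2.19 Å. N4-C3 at the transition state of the 3-pyridyl member, 2.20 Å, and N6-C7, 2.22 Å, are about the same.

How far each bond has come needs a measure. Bond orders are Wiberg bond orders in the IAO basis, at B3LYP-D3(BJ)/def2-SVP. N4-C3 and N6-C7 are about equally far along at the transition state of the oxazol-2-yl member. At the transition state of the 3-pyridyl member, N4-C3 and N6-C7 are about equally far along. On the position along the path, the transition state is early in both members. Set side by side, the two members are about the same in the N4-C3 distance, the N6-C7 distance, the share of its change in bond order that N4-C3 has made and the share of its change in bond order that N6-C7 has made, all at the transition state.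

The step ends in the triazole `CCn1nnc(-c2ncco2)c1C` for the oxazol-2-yl member and in `CCn1nnc(-c2cccnc2)c1C` for the 3-pyridyl member. The reaction energy in electronic energy between the minima at the two ends of the path at ωB97M-V/def2-TZVP//B3LYP-D3(BJ)/def2-SVP in the gas phase for the oxazol-2-yl member, -73.7 kcal/mol, is lower than that for the 3-pyridyl member, -69.6 kcal/mol.

One further pair of barriers closes the comparison. The calculation also gives a 21.6 kcal/mol barrier in electronic energy above the complex of the two partners at B3LYP-D3(BJ)/def2-SVP in the gas phase for the oxazol-2-yl member. The other member comes to a 22.3 kcal/mol barrier in electronic energy above the complex of the two partners at B3LYP-D3(BJ)/def2-SVP in the gas phase for the 3-pyridyl member.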